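`N#CC[N:3]=[N+:2]=[N-:4].C[C:6]#[C:1]C1CCCC1`

Two bonds have to be made, N3-C6 and N4-C1, and this is the step: `N#CC[N:3]=[N+:2]=[N-:4].C[C:6]#[C:1]C1CCCC1>>C[c:6]1[n:3](CC#N)[n:2][n:4][c:1]1C1CCCC1`. No bond has to break outright. C6 stays joined to C1, and N2 stays joined to N4. As drawn, from left to right, this step is a 1,3-dipolar cycloaddition of an azide to an alkyne.

I read the partners. In the azide `N#CC[N:3]=[N+:2]=[N-:4]`, N3 carries the cyanomethyl group, N2 is the middle nitrogen and N4 is the end nitrogen. In the alkyne `C[C:6]#[C:1]C1CCCC1`, C6 carries the methyl group and C1 carries the cyclopentyl group. N3 goes to C6, and N4 goes to C1. That settles the product, `Cc1c(C2CCCC2)nnn1CC#N`. It holds a five-membered ring of three nitrogens and two carbons. The cyano group and the cyclopentyl ring stay as drawn.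

Now the energy. The saddle point and the minima on both sides were optimised at B3LYP-D3(BJ)/def2-SVP in gas phase. Every other level is a single point on those geometries. Here the level is B3LYP-D3(BJ)/def2-SVP in the gas phase, energies are told in electronic energy and a barrier is measured from the separated molecules, save where something else is named.

How high is the saddle point, and how far does that number differ from level to level? I take one functional name after another, and one basis set after another. I start where the geometries were made. There the calculation finds a 13.5 kcal/mol barrier at B3LYP-D3(BJ)/def2-SVP in the gas phase, in electronic energy, above the separated molecules. Next on my line stands a 17.1 kcal/mol barrier at B3LYP-D3(BJ)/def2-TZVP//B3LYP-D3(BJ)/def2-SVP in the gas phase, in electronic energy, above the separated molecules. I go on to a 19.1 kcal/mol barrier at B3LYP/6-31G(d)//B3LYP-D3(BJ)/def2-SVP in the gas phase, in electronic energy, above the separated molecules. A new functional name brings a 17.9 kcal/mol barrier at M06-2X/6-31G(d)//B3LYP-D3(BJ)/def2-SVP in the gas phase, in electronic energy, above the separated molecules. That name with its other basis set carries a 19.6 kcal/mol barrier at M06-2X/6-311+G(d,p)//B3LYP-D3(BJ)/def2-SVP in the gas phase, in electronic energy, above the separated molecules. My final level yields a 19.4 kcal/mol barrier at ωB97M-V/def2-TZVP//B3LYP-D3(BJ)/def2-SVP in the gas phase, in electronic energy, above the separated molecules.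

What about the two ends of the step? I keep the same order. The geometry's own level has a reaction energy of -74.3 kcal/mol at B3LYP-D3(BJ)/def2-SVP in the gas phase, in electronic energy, between the separate, relaxed molecules of the two sides. The next single point has a reaction energy of -65.9 kcal/mol at B3LYP-D3(BJ)/def2-TZVP//B3LYP-D3(BJ)/def2-SVP in the gas phase, in electronic energy, between the separate, relaxed molecules of the two sides. Then I write down a reaction energy of -67.4 kcal/mol at B3LYP/6-31G(d)//B3LYP-D3(BJ)/def2-SVP in the gas phase, in electronic energy, between the separate, relaxed molecules of the two sides. The following entry is a reaction energy of -78.6 kcal/mol at M06-2X/6-31G(d)//B3LYP-D3(BJ)/def2-SVP in the gas phase, in electronic energy, between the separate, relaxed molecules of the two sides. After it I note a reaction energy of -73.3 kcal/mol at M06-2X/6-311+G(d,p)//B3LYP-D3(BJ)/def2-SVP in the gas phase, in electronic energy, between the separate, relaxed molecules of the two sides. The final entry is a reaction energy of -74.1 kcal/mol at ωB97M-V/def2-TZVP//B3LYP-D3(BJ)/def2-SVP in the gas phase, in electronic energy, between the separate, relaxed molecules of the two sides.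

Back to the barrier. How large is each shift against the geometry's own level? I walk the same line again, one level at a time. Going from B3LYP-D3(BJ)/def2-SVP to B3LYP-D3(BJ)/def2-TZVP//B3LYP-D3(BJ)/def2-SVP, in electronic energy in the gas phase, raises the barrier, counted from the separated molecules, by 3.6 kcal/mol. I take the next one. Going from B3LYP-D3(BJ)/def2-SVP to B3LYP/6-31G(d)//B3LYP-D3(BJ)/def2-SVP, in electronic energy in the gas phase, raises the barrier, counted from the separated molecules, by 5.6 kcal/mol. Now the second functional name, with its two basis sets. Going from B3LYP-D3(BJ)/def2-SVP to M06-2X/6-31G(d)//B3LYP-D3(BJ)/def2-SVP, in electronic energy in the gas phase, raises the barrier, counted from the separated molecules, by 4.4 kcal/mol. Going from B3LYP-D3(BJ)/def2-SVP to M06-2X/6-311+G(d,p)//B3LYP-D3(BJ)/def2-SVP, in electronic energy in the gas phase, raises the barrier, counted from the separated molecules, by 6.1 kcal/mol. One level remains. Going from B3LYP-D3(BJ)/def2-SVP to ωB97M-V/def2-TZVP//B3LYP-D3(BJ)/def2-SVP, in electronic energy in the gas phase, raises the barrier, counted from the separated molecules, by 5.9 kcal/mol.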